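Question: for the step `C[N-:3][N:9]([N:7]=[NH2+])[CH3:8]>>C/[N:3]=[N:9]/[N:7](N)[CH3:8]`, what did a forecast made from the structures alone say about the saddle point and the barrier, and what does the calculation give?

The forecaster could see the two drawn structures, the list of bonds that change, the level and the medium. It could see no energy, no distance and no bond order. The reactant `C[N-:3][N:9]([N:7]=[NH2+])[CH3:8]` carries a formal negative charge on N3 and a formal positive charge on the terminal nitrogen that is doubly bonded to N7. N9 stands between N3 and N7 and bears the methyl carbon C8. In the product `C/[N:3]=[N:9]/[N:7](N)[CH3:8]` no atom carries a formal charge, C8 is bonded to N7, and the terminal nitrogen is an amino group. Between the two pictures C8-N9 breaks and C8-N7 forms. N9-N3 is drawn single in the reactant and rises to a double bond in the product, while the double bond between N7 and the terminal nitrogen drops to a single bond. The reacting atoms C8, N9 and N7 make a ring of three atoms at the saddle point.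

The forecaster reasoned that this is a shift of a methyl group from one nitrogen to its neighbour. It reasoned that the lone pair on N3 would push toward N9 to build the new double bond, so that N9 would have to release the methyl group toward N7. The forecaster pictured C8 bridging N9 and N7 at the saddle point, with both contacts expected to be stretched beyond ordinary single bonds. It expected the breaking contact to be somewhat the shorter of the two. The forecaster argued that a methyl group without stabilising substituents should make the bridged arrangement costly, but it thought that the push from the anionic nitrogen would keep the barrier in a middling range. The forecaster judged that two contacts of like length in a three-centre arrangement should mean a central transition state.

Now the calculation, geometry before energy. The saddle point shows 1.97 Å for C8-N9 and 2.10 Å for C8-N7 at the transition state. On what the electronic quantities mean: bond orders are Wiberg bond orders in the IAO basis and charges are IAO charges, at B3LYP-D3(BJ)/def2-SVP on the data set's geometries. The breaking contact has a C8-N9 bond order of 0.39 at the transition state, and the forming one has a C8-N7 bond order of 0.34. The neighbouring nitrogen-nitrogen bond shows an N9-N3 bond order of 1.53. On the share of change in each: C8-N9 has made 59% of its change in bond order, and C8-N7 has made 33% of its change in bond order. C8-N9 is further along than C8-N7 at the transition state. For the pair as a whole, the two forming and breaking bonds have made 46% of their change in bond order on average at the transition state. The calculation puts C8 with a charge of -0.32 e, next to N9 with a charge of 0.00 e and N7 with a charge of -0.08 e.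

The question of height comes next, and a convention is needed for it: what follows is electronic energy at B3LYP-D3/TZVP in the gas phase wherever nothing else is named, with each barrier counted from the reactant as the data set optimised it on its own. The RGD1 data set reports no path followed from this saddle point at a DFT level; it assigned the saddle point to this reaction with a trained classifier; the energies, at B3LYP-D3/TZVP, are the set's own, and the bond orders and charges are ours, at B3LYP-D3(BJ)/def2-SVP on the set's geometries. The data set lists this step in the opposite direction: the side told here as the reactant is the one that it lists as the product, and the barrier told here is counted from the data set's own energies of the saddle point and of that side. The calculation gives a 45.2 kcal/mol barrier in electronic energy at B3LYP-D3/TZVP in the gas phase (above the reactant as the data set optimised it on its own). Between the two sides it gives a reaction energy of -13.2 kcal/mol in electronic energy at B3LYP-D3/TZVP in the gas phase (between the molecules of the two sides, each as the data set optimised it on its own). For the way back it gives a 58.4 kcal/mol reverse barrier in electronic energy at B3LYP-D3/TZVP in the gas phase (above the product as the data set optimised it on its own).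

The verdicts follow item by item. On the breaking bond: the blind forecast of 2.00 Å for C8-N9 at the transition state came out 0.03 Å too long, which counts as a hit. On the forming bond: the forecast of 2.10 Å for C8-N7 came out exactly right, which counts as a hit. On the position of the saddle point: the blind forecast that the transition state would be central holds: the transition state is central. On the barrier: the blind forecast of 27.0 kcal/mol for the barrier in electronic energy at B3LYP-D3/TZVP in the gas phase (above the reactant as the data set optimised it on its own) came out 18.2 kcal/mol too low.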